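In `[CH:6]#[N+:2][NH-:7].c1coc([C:9]#[N:8])n1>>c1coc(-[c:9]2[nH:7][n:2][cH:6][n:8]2)n1`, a hydrogen sits on each of the two end atoms of the three-atom chain, C6 and N7, and an oxazole ring sits on C9, next to the cyano nitrogen N8. As drawn, from left to right, this step is a 1,3-dipolar cycloaddition of a nitrile imine to a cyano group. The left-hand molecule `[CH:6]#[N+:2][NH-:7]` is neutral overall and carries separated formal charges: plus on N2, minus on N7. C6 is tied to N2 by a triple bond, and N2 to N7 by a single bond as drawn. The molecule beside it, `c1coc([C:9]#[N:8])n1`, offers a triple bond as well, N8-C9, the cyano group, with N8 at its free end. The right side holds one molecule, `c1coc(-[c:9]2[nH:7][n:2][cH:6][n:8]2)n1`, a triazole ring that carries the oxazole ring at C9. Two bonds are new there: C6-N8 joins the carbon end of the chain to the cyano nitrogen, and N7-C9 joins the nitrogen end of the chain to the cyano carbon. N2, the middle atom of the chain, takes part in neither new bond. These two bonds link the chain and the cyano group, so a ring of five atoms closes: C9, N7, N2, C6, N8. No bond between two atoms of the left side is gone on the right: C6-N2 and N8-C9, triple on the left, stand as ring bonds of the triazole. The formal charges on N2 and N7 have no counterpart in the product, which is drawn uncharged. In this class two molecules become one; a reaction energy here is the product side's energy less the reactant side's, taken between the separate, relaxed molecules of the two sides; everything here is at B3LYP-D3(BJ)/def2-SVP in the gas phase, the geometries and harmonic frequencies too. This step's reaction energy is -88.9 kcal/mol in electronic energy and -82.4 kcal/mol with zero-point energy: a correction of +6.5 kcal/mol. Zero-point energy is what vibrations hold even at absolute zero; one molecule made from two has more vibrations than the two had together. Over 22,029 computed steps of every class in which two molecules become one (up to 28 non-hydrogen atoms), the correction has a median of +4.5 kcal/mol, and four in five lie between +3.4 kcal/mol and +5.6 kcal/mol; for a similar step of a class not counted here: add 4.5 kcal/mol to its electronic reaction energy; margin 1.1 kcal/mol. That margin comes from the classes counted, most of them cycloadditions, and holds less often outside them. Counting this class alone, 63 steps give a median correction of +5.4 kcal/mol, four in five between +5.0 kcal/mol and +6.5 kcal/mol; the step told here stands at the upper end of that range. The reaction energy with zero-point energy of a further step of this class is estimated by its electronic reaction energy plus 5.4 kcal/mol, the margin being 1.1 kcal/mol, that range's farthest reach from its median; such a margin covers the correction alone and says nothing of how accurate either reaction energy is. Worked on this step, the rule by the count of molecules gives -84.4 kcal/mol; computed: -82.4 kcal/mol; 2.0 kcal/mol apart, outside the count's margin of 1.1 kcal/mol. The class's rule, worked likewise: -88.9 kcal/mol plus 5.4 kcal/mol gives -83.5 kcal/mol, 1.1 kcal/mol from the computed -82.4 kcal/mol, inside the class's margin of 1.1 kcal/mol; the nearer estimate is the class's.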